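`Clc1ccc(/[CH:3]=[S+:1]/[O-:2])cc1.CC[C:5]#[CH:7]>>CC[C:5]1=[CH:7][C@@H:3](c2ccc(Cl)cc2)[S:1][O:2]1`

`CC(C)/[CH:3]=[S+:1]/[O-:2].CC[C:5]#[CH:7]>>CC[C:5]1=[CH:7][C@@H:3](C(C)C)[S:1][O:2]1`

Taken from left to right as drawn, the one reaction is a 1,3-dipolar cycloaddition of a sulfine (a thiocarbonyl oxide) to an alkyne and so is the other.

In the 4-chlorophenyl member and the isopropyl member alike, the left-hand side holds the same alkyne, whose triple bond joins C5, which carries an ethyl group, to C7, which carries a hydrogen. Beside it stands a sulfine in which C3 is double-bonded to S1, and S1 also bears O2, with a formal positive charge on S1 and a formal negative charge on O2. The right-hand side of each reaction is one neutral molecule with a ring of five atoms, running C3, S1, O2, C5, C7 and back to C3. Two bonds form, C3-C7 and O2-C5, and neither has a counterpart on the left-hand side. C3-S1 drops to a single bond and C7-C5 drops to a double bond. No bond between labelled atoms is gone from the drawing; the two formal charges are gone. The one changed group sits on C3: a 4-chlorophenyl group in the 4-chlorophenyl member, an isopropyl group in the isopropyl member. On each side it stands directly on an atom whose bonds change: on the left-hand side on the doubly bonded carbon of the sulfine, on the right-hand side on the ring carbon bonded to S1 and C7.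

A reaction energy is, for both members, the difference between the separate, relaxed molecules of the two sides, left-hand side subtracted from right-hand side; which member has the lower, that is the more negative, reaction energy is said only for differences above 1.0 kcal/mol; reactants and products keep the structures optimised at B3LYP-D3(BJ)/def2-SVP, where their harmonic frequencies are computed as well; only the kind of energy changes; level and medium stay B3LYP-D3(BJ)/def2-SVP and the gas phase; the conditions behind a free energy are an ideal gas at 1 atm for each molecule, and 298.15 K; two molecules end as one in both reactions: translation and rotation are given up for vibration, a loss of entropy that the free energy counts and the electronic energy does not. In electronic energy, -63.3 kcal/mol is computed as the reaction energy of the 4-chlorophenyl member, -67.5 kcal/mol as that of the isopropyl member: the isopropyl member is lower in reaction energy by 4.2 kcal/mol. In free energy the 4-chlorophenyl member shows a reaction energy of -46.2 kcal/mol, the isopropyl member one of -49.7 kcal/mol; the isopropyl member's reaction energy is the lower of the two, by 3.5 kcal/mol. Run the isopropyl member's reaction forwards and the 4-chlorophenyl member's backwards, on paper: the energy of that exchange is the isopropyl member's reaction energy less the 4-chlorophenyl member's. Between electronic energy and free energy the shifts in reaction energy are +17.1 kcal/mol for the 4-chlorophenyl member, +17.8 kcal/mol for the isopropyl member: the difference goes from -4.2 kcal/mol to -3.5 kcal/mol, a change of 0.7 kcal/mol. For this class the count runs over 566 pairs, which draw on 461 reactions: the median shift of a reaction energy is 17.2 kcal/mol in size, the median change of a difference 0.6 kcal/mol; eight in ten differences change by 1.0 kcal/mol or less; a lower member can be named in electronic energy in 435 pairs: in free energy the same member is lower in 403, the other in none, and the call is too close in 32; this pair was itself counted. For one more pair from the class, estimate the difference in free energy by the one in electronic energy; eight times out of ten the two lie within 1.0 kcal/mol; of the 435 ranked pairs the ranking survives in 403; single reaction energies are shifted at least twice as much, 17.2 kcal/mol against 0.6 kcal/mol in the median; the counts compare one setting with the other and give no verdict on the harmonic treatment. In this pair the difference changes by 0.7 kcal/mol, within the rule's 1.0 kcal/mol; the ranking is the same both times: the isopropyl member lies lower in electronic energy and in free energy.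

How often such an estimate holds was counted on some computed cases of the class; for further cases it may hold less often.

A basis as small as def2-SVP describes oxidised sulfur poorly. On the same geometries the more reliable ωB97M-V/def2-TZVP gives electronic reaction energies of -53.9 kcal/mol for the 4-chlorophenyl member and -54.7 kcal/mol for the isopropyl member. By those values the two reaction energies are too close to rank. In free energy, by the same corrections as above, they become -36.8 kcal/mol for the 4-chlorophenyl member and -36.9 kcal/mol for the isopropyl member, so there the two reaction energies are too close to rank.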